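Question: for the addition of `[CH:8]#[C:7]CC` to `C=CC[N+:2](=[CH2:6])[O-:5]`, follow the bond changes along the reaction path, locate the transition state and give the barrier.

Two bonds have to be made: C6-C7 forms and O5-C8 forms. No bond of the drawn structures is cut outright. With labels the reaction is `C=CC[N+:2](=[CH2:6])[O-:5].CC[C:7]#[CH:8]>>C=CC[N:2]1[CH2:6][C:7](CC)=[CH:8][O:5]1`. In `C=CC[N+:2](=[CH2:6])[O-:5]` the methylene carbon C6 is doubly bonded to N2, which carries the formal positive charge, an allyl group and the negatively charged O5. In `CC[C:7]#[CH:8]` the triple bond joins C7, which bears the ethyl group, to the terminal C8. In the product `C=CC[N:2]1[CH2:6][C:7](CC)=[CH:8][O:5]1` C6-N2 drops to a single bond, C7-C8 drops to a double bond, and both formal charges are gone. The ring of the product has five members, namely N2, C6, C7, C8 and O5, and the ethyl group stands on the ring carbon next to the methylene group. At the transition state the reacting atoms likewise form a ring of five atoms.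

Three things are open. How many stages does the path have? Where on it does the transition state lie? How high is the barrier?

Two conventions come before any number. For the energies, unless something else is named, an energy here is an electronic energy at B3LYP-D3(BJ)/def2-SVP in the gas phase, and a barrier is counted from the complex of the two partners. For the bonds, the bond orders are of Wiberg's kind, in the IAO basis.

As to the number of stages, the path has a single stage. The path is now followed from the reactant end, with the eye on the two contacts that close the ring, carbon to carbon and oxygen to carbon. In the calculation, at 27% of the stretch of the path in which the bonds change the electronic energy at B3LYP-D3(BJ)/def2-SVP in the gas phase is 13.7 kcal/mol above the complex of the two partners, with C6-C7 at 2.36 Å (bond order 0.18), O5-C8 at 2.27 Å (0.18).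

The next thing to look for is the top of the profile. The computed profile shows that the transition state lies at 40% of the stretch of the path in which the bonds change, and judged by how far the bond changes have come, the transition state is early. The climb to it comes out as a 15.6 kcal/mol barrier in electronic energy above the complex of the two partners at B3LYP-D3(BJ)/def2-SVP in the gas phase. A single-point energy on the same geometries gives an 18.7 kcal/mol barrier in electronic energy above the complex of the two partners at ωB97M-V/def2-TZVP//B3LYP-D3(BJ)/def2-SVP in the gas phase.

How far along the path is each new bond midway between absent and complete? For the carbon-carbon contact, C6-C7 is half changed at 50% of the stretch of the path in which the bonds change; for the oxygen-carbon contact, O5-C8 is half changed at 57% of that stretch.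

What remains is the product end, where the two ring-closing distances and the energy are to be read once again. There the calculation finds that at 98% of the stretch of the path in which the bonds change the electronic energy at B3LYP-D3(BJ)/def2-SVP in the gas phase is 31.7 kcal/mol below the complex of the two partners, with C6-C7 at 1.56 Å (bond order 0.96), O5-C8 at 1.48 Å (0.97).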